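The question is which bonds change in `C[Si](C)(C)[C:9]1=[N:7][C@H:4](C)[CH2:2]1>>C[Si](C)(C)[C:9](=[CH2:2])/[N:7]=[CH:4]\C`, and what the barrier of this step comes to in the calculation and among the steps of its class. C2-C4 has to be broken, C2-C9 and N7-C4 each rise to a double bond, and C9-N7 drops to a single bond. As drawn, from left to right, this step is a four-electron ring opening of a 1-azetine.

The reactant holds a four-membered ring, with C9, N7, C4 and C2 in that order around it. Its one double bond lies in the ring, between C9 and N7. C9 carries a trimethylsilyl group, bound through silicon, and no hydrogen. N7 has only its two ring neighbours, C9 and C4. C4 bears a methyl group and one hydrogen, and it is the one stereocentre of the reactant. C2 is a methylene group between C4 and C9. All four ring bonds are among the bonds that change, while the trimethylsilyl group, the methyl group and every hydrogen stay on the atoms that hold them as drawn. Each pair of atoms bonded in the product, apart from the groups already named, is a pair bonded in the reactant as well. The product is an open chain with two double bonds, and C4 has lost its stereocentre. C2 is now a terminal methylene group doubly bound to C9, which keeps the trimethylsilyl group. N7 links the two double bonds, and the double bond N7-C4 is drawn with C9 and the methyl group on the same side.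

On geometries from B3LYP-D3(BJ)/def2-SVP throughout: electronic energies in the gas phase, with barriers from the reactant at its lowest located minimum. -0.9 kcal/mol: by so much this step's barrier moves from B3LYP-D3(BJ)/def2-SVP, 37.3 kcal/mol, to B3LYP-D3(BJ)/def2-TZVP, 36.4 kcal/mol. The 328 steps of its class computed alike show -1.3 kcal/mol in the median for that change, eight of ten between -1.7 kcal/mol and -0.7 kcal/mol: this step lies inside that span. Add the class's median to a barrier at B3LYP-D3(BJ)/def2-SVP: in eight of ten or more of these steps the sum lay within 0.6 kcal/mol of the barrier at B3LYP-D3(BJ)/def2-TZVP; on a next step of the class allow for as much. On this step itself 37.3 kcal/mol with the median added gives 36.0 kcal/mol, 0.4 kcal/mol from the 36.4 kcal/mol at B3LYP-D3(BJ)/def2-TZVP: within that allowance.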